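Start with what sits around the reacting atoms in `CC(C)(C)[CH2:1][C:6](=O)[CH:4]=[N+:3]=[N-:7]>>CC(C)(C)[CH2:1][CH:4]=[C:6]=O.[N:3]#[N:7]`. A tert-butyl group sits on C1, the methylene carbon, and C1 is joined to C6, the carbonyl carbon. C6 carries the oxygen and is also bonded to C4, a carbon with one hydrogen. C4 carries the diazo group: N3 is the nitrogen bonded to C4, and N7 is the terminal nitrogen. As drawn, N3 bears a formal plus charge and N7 a formal minus charge. On the right-hand side, those charges are gone: the carbons appear in a ketene, and the two nitrogens leave as dinitrogen. No ring stands in either drawing.

As a synthetic chemist, I follow the carbon chain from one side to the other. On the left it runs C1, C6, C4, with the carbonyl carbon in the middle. On the right it runs C1, C4, C6, with C4 in the middle and the carbonyl carbon at the end, still holding its oxygen. The whole neopentyl group has changed its point of attachment, from C6 to C4: C1-C6 breaks and C1-C4 forms. C4-N3 breaks as well, and this releases the two nitrogens as a separate molecule. N3-N7 becomes the triple bond of dinitrogen, and C6-C4 rises to a double bond. The tert-butyl group comes along on C1 unchanged, C1 keeps its two hydrogens, and C4 keeps its one. What does it cost to reach the saddle point between these two ends?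

Each number in a solvent rests on single points at the gas-phase geometries, in electronic energy at B3LYP-D3(BJ)/def2-SVP, and is set against the gas phase; the barrier is counted from the minimum at the reactant end of the path; up to 0.5 kcal/mol counts as about the same. The calculation finds a barrier of 43.7 kcal/mol in the gas phase. For acetonitrile, the conductor-like model lowers the barrier by 0.7 kcal/mol; SMD leaves it unchanged to the tenth of a kcal/mol: the second counts as about the same as in the gas phase. For toluene, the conductor-like model lowers the barrier by 0.4 kcal/mol; SMD raises it by 0.7 kcal/mol: the first counts as about the same as in the gas phase. Acetonitrile and toluene leave the barrier about where the other does, 0.3 kcal/mol apart, both in the conductor-like model. By charge is meant the IAO charge. The labelled atoms are the methylene carbon C1, the carbonyl carbon C6, the diazo carbon C4 and the two nitrogens N3 and N7; at them C1-C6 and C4-N3 break, C1-C4 forms, C6-C4 rises to a double bond and N3-N7 becomes a triple bond. At the transition state the labelled atoms bear 0.34 e less charge, signs aside, than at the reactant end of the path. Of every 100 steps computed alike whose labelled atoms bear over 0.10 e less charge, signs aside, at the transition state, acetonitrile in the conductor-like model lowers the barrier in 31, leaves it about the same in 36 and raises it in 33: this step is one of the 31 with the lower barrier; in SMD acetonitrile leaves this step's barrier about the same. On the same geometries the more reliable ωB97M-V/def2-TZVP gives this step a gas-phase barrier of 33.4 kcal/mol.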